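On seeing the open chain `[CH2:3]=[N:9][C:1]#[C:8][NH2:4]` and the ring product `[NH2+:4]=[C-:8][C:1]1=[N:9][CH2:3]1`, the forecaster thought first of what the closure builds. As drawn, C3 is joined to N9 and N9 to C1, so a new bond C3-C1 closes a ring of three atoms. The product carries a formal negative charge on C8 and a formal positive charge on N4, where the reactant carries none.

How costly should that be? The forecaster reasoned that a small unsaturated ring and freshly separated charges would make the product costly to reach. It reasoned that the lone pair of the amino group could help a little by taking up the iminium role, but that this help should not outweigh the cost of the closure. The forecaster saw no polarity match between C3 and C1 that could ease the approach (probably a mistake, since C1 is the nucleophilic carbon of an ynamine and C3 the electrophilic carbon of an imine). A high barrier was therefore expected.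

Where on the path should the saddle point lie? The forecaster argued that C3 would have to travel some way across N9 toward C1, and that the alkyne would have to bend before the new bond could take hold. It concluded that the transition state should look like the product and come late, with the forming bond expected to be fairly short already.

What does the geometry of the saddle point look like? The reacting atoms C1, N9 and C3 form the ring of three atoms there. The optimised saddle point has a C3-C1 distance of 1.77 Å at the transition state, which may be set against a C3-C1 distance of 1.47 Å at the product end of the path. On this length, the blind forecast of 1.95 Å for C3-C1 at the transition state came out 0.18 Å too long.

How are the electrons distributed at that point? A word on terms is needed: by bond order is meant the Wiberg bond order in the IAO basis, by charge the IAO charge, at B3LYP-D3(BJ)/def2-SVP. The new bond appears with a C3-C1 bond order of 0.51 at the transition state. Within the ring the calculation finds an N9-C1 bond order of 1.34 and a C3-N9 bond order of 1.32. Outside the ring stand a C1-C8 bond order of 1.97 and an N4-C8 bond order of 1.39. As for the course of these changes, along the path the bonds change in one stage.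

How do the charges on the two carbon atoms that join behave? For C3 the analysis yields a charge of -0.14 e on C3 at the reactant end of the path and a charge of -0.07 e on C3 at the transition state. For C1 it yields a charge of -0.02 e on C1 at the reactant end of the path and a charge of 0.05 e on C1 at the transition state.

How far along is the saddle point? Counted by the new bond, C3-C1 has covered 52% of the way to its product bond order. Regarding its place on the path, the blind forecast that the transition state would be late does not hold: this is a central transition state.

What does the closure cost? The convention comes before the energies: what follows is electronic energy at M06-2X/def2-TZVP on geometries from B3LYP-D3(BJ)/def2-SVP in the gas phase wherever nothing else is named, with each barrier counted from the minimum at the reactant end of the path. The two ends of the path are separated by a 24.2 kcal/mol reaction energy in electronic energy between the minima at the two ends of the path at M06-2X/def2-TZVP//B3LYP-D3(BJ)/def2-SVP in the gas phase. One other functional gives a barrier in electronic energy above the minimum at the reactant end of the path at ωB97M-V/def2-TZVP//B3LYP-D3(BJ)/def2-SVP in the gas phase that comes to 46.1 kcal/mol. The climb itself is a barrier in electronic energy above the minimum at the reactant end of the path at M06-2X/def2-TZVP//B3LYP-D3(BJ)/def2-SVP in the gas phase that comes to 47.3 kcal/mol. The blind forecast of 45.0 kcal/mol for the barrier in electronic energy above the minimum at the reactant end of the path at M06-2X/def2-TZVP//B3LYP-D3(BJ)/def2-SVP in the gas phase came out 2.3 kcal/mol too low.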